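`COc1ccc([C:1]2=[C:7](C(F)(F)F)[CH2:2][C:4](=[O:5])[CH2:3]2)cc1`

The starting material is a ketone with a five-membered ring. Its carbonyl carbon C4 carries O5 and stands between two methylene groups, C2 and C3. The remaining two ring atoms, C1 and C7, are joined by a double bond. C1 bears an aryl ring with a methoxy group, C7 bears the trifluoromethyl group, C3 is joined to C1, and C2 is joined to C7.

The step as drawn is `COc1ccc([C:1]2=[C:7](C(F)(F)F)[CH2:2][C:4](=[O:5])[CH2:3]2)cc1>>COc1ccc([C:1]([C:7](C(F)(F)F)=[CH2:2])=[CH2:3])cc1.[C-:4]#[O+:5]`.

Two bonds break, C2-C4 and C3-C4, so C4 leaves the ring with O5 as carbon monoxide. C2-C7 rises to a double bond, C1-C3 rises to a double bond, C4-O5 rises to a triple bond, and C7-C1 drops to a single bond.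

The step drawn here, read from left to right, is a cheletropic loss of carbon monoxide from a cyclic ketone to a diene.

How high is the saddle point of this step? And what becomes of that figure as one kind of energy gives way to the next?

Unless something else is named, an energy here is an electronic energy at ωB97M-V/def2-TZVP on geometries from B3LYP-D3(BJ)/def2-SVP in the gas phase, and a barrier is counted from the reactant at its lowest located minimum. On this footing, the step has a barrier of 57.4 kcal/mol in electronic energy above the reactant at its lowest located minimum at ωB97M-V/def2-TZVP//B3LYP-D3(BJ)/def2-SVP in the gas phase.

What does zero-point energy do to that figure? With this term included, the step stands at a barrier of 55.0 kcal/mol in electronic energy with zero-point energy above the reactant at its lowest located minimum at ωB97M-V/def2-TZVP//B3LYP-D3(BJ)/def2-SVP in the gas phase. Seen as a shift, going from electronic energy to electronic energy with zero-point energy at B3LYP-D3(BJ)/def2-SVP in the gas phase lowers the barrier, counted from the reactant at its lowest located minimum, by 2.4 kcal/mol.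

Enthalpy is the next kind. The enthalpy of activation is the enthalpy of the saddle point minus that of the reactant, with the zero-point and thermal energy of both included. For this ketone, the calculation finds a barrier of 55.3 kcal/mol in enthalpy above the reactant at its lowest located minimum at ωB97M-V/def2-TZVP//B3LYP-D3(BJ)/def2-SVP in the gas phase. Seen in the same way, going from electronic energy to enthalpy at B3LYP-D3(BJ)/def2-SVP in the gas phase lowers the barrier, counted from the reactant at its lowest located minimum, by 2.1 kcal/mol.

Where does free energy place the saddle point? The loss of carbon monoxide comes out with a barrier of 54.5 kcal/mol in free energy (harmonic, 1 atm) above the reactant at its lowest located minimum at ωB97M-V/def2-TZVP//B3LYP-D3(BJ)/def2-SVP in the gas phase.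

What difference does the treatment of low modes make? The step then stands at a barrier of 54.8 kcal/mol in free energy (low modes after Grimme, 1 atm) above the reactant at its lowest located minimum at ωB97M-V/def2-TZVP//B3LYP-D3(BJ)/def2-SVP in the gas phase.

And the standard state? The harmonic treatment at the other standard state comes to a barrier of 54.5 kcal/mol in free energy (harmonic, 1 M) above the reactant at its lowest located minimum at ωB97M-V/def2-TZVP//B3LYP-D3(BJ)/def2-SVP in the gas phase. The Grimme treatment comes to a barrier of 54.8 kcal/mol in free energy (low modes after Grimme, 1 M) above the reactant at its lowest located minimum at ωB97M-V/def2-TZVP//B3LYP-D3(BJ)/def2-SVP in the gas phase.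

Where does the step lead? It ends at the diene and carbon monoxide.

The step has a reaction energy of 30.2 kcal/mol in electronic energy between the minima at the two ends of the path at B3LYP-D3(BJ)/def2-SVP in the gas phase.

It also has a reaction energy of 25.1 kcal/mol in electronic energy between the minima at the two ends of the path at ωB97M-V/def2-TZVP//B3LYP-D3(BJ)/def2-SVP in the gas phase.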